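`COc1c(OC)cc(-c2cc(=O)c3c(cc(cc3)OCCn3c4c(cccc4)n[c:6]3[Cl:7])o2)cc1OC.C1C[NH:8]CC1`

The forecaster thought of the chlorine-bearing ring carbon C6 on seeing `COc1c(OC)cc(-c2cc(=O)c3c(cc(cc3)OCCn3c4c(cccc4)n[c:6]3[Cl:7])o2)cc1OC.C1C[NH:8]CC1>>n1[c:6](n(c2c1cccc2)CCOc1cc2oc(-c3cc(OC)c(OC)c(c3)OC)cc(=O)c2cc1)[NH+:8]1CCCC1.[Cl-:7]`. What happens here is an attack of a neutral amine on a heteroaryl carbon that bears chlorine. In the substrate C6 is bonded to chlorine and to two ring nitrogens. One of those nitrogens carries a two-carbon chain, and that chain joins it to an ether oxygen on a fused ring system with a ketone group. That system bears a phenyl ring with three methoxy groups. The pyrrolidine is a five-membered ring with one nitrogen. That nitrogen is N8, and it bears one hydrogen. Between the drawn sides C6-N8 forms and C6-Cl7 breaks. In the product N8 bears the formal positive charge, and chlorine appears as chloride.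

It reasoned that the ring nitrogen doubly bonded to C6 could take up negative charge. It thought that the neighbouring alkylated nitrogen would donate electron density, and it judged the activation of C6 to be moderate. The forecaster argued that the main penalty would be the separation of charge between two neutral molecules in the gas phase. It expected one saddle point with attack and chloride departure coupled, since a zwitterionic addition intermediate would have little stability there. The forecaster reasoned that electrostatic attraction between the departing chloride and the positive ammonium centre should ease that penalty. It thought that this contact would lower the barrier considerably without removing the cost of charge separation. The forecaster reasoned that chloride would leave only once substantial charge could be supported. It pictured a saddle point late in nitrogen attack, and it expected a stretched carbon-chlorine bond.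

OrbMol v2 (a neural network potential) yielded both geometries and energies. Numbers mean gas-phase electronic energy, counted from the separate molecules. For the height of this step, the calculation arrives at a 12.7 kcal/mol barrier. The blind forecast of 32.0 kcal/mol for the barrier proved 19.3 kcal/mol too high. A single starting conformer stands behind the barrier.

GFN2-xTB provided the Wiberg bond orders and the charges. On that scale the saddle point shows C6-N8 with a bond order of 0.53 at the transition state and C6-Cl7 with a bond order of 0.80. Among the calculated structures, the product has C6-N8 of length 1.44 Å at the path's end, and the transition state has C6-N8 measuring 1.75 Å in the transition state. The forecast of 1.62 Å for C6-N8 lay 0.13 Å too short. For the carbon-chlorine bond, the reactant has C6-Cl7 measuring 1.71 Å in the path's first minimum, and the transition state has C6-Cl7 of length 1.87 Å at the saddle point. The forecast of 2.32 Å for C6-Cl7 ended up 0.45 Å too long. The potential aims to copy ωB97M-V with def2-TZVPD. The energy of the saddle point was lowered by three tenths of a kcal/mol, to agree with DFT on like steps.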